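In the diene `[CH2:8]=[CH:5][C:2](=[CH2:9])F` a fluorine atom sits on C2, the inner carbon next to the methylene end C9, while C5 and C8 carry only hydrogen. In the dienophile `C[N:1](C)/[CH:7]=[CH:3]/C=O` the dimethylamino nitrogen N1 is bonded to C7 and the aldehyde group to C3. The product `C[N:1](C)[C@H:7]1[CH2:9][C:2](F)=[CH:5][CH2:8][C@@H:3]1C=O` holds a six-membered ring. To reach it, C8-C3 forms and C9-C7 forms. C5-C2 rises to a double bond, and each of C8-C5, C2-C9 and C3-C7 drops to a single bond. The path treated is the endo one, with six of the labelled atoms in the ring of the transition state.

The forecaster reasoned that the amino group on C7 feeds electron density into the alkene while the aldehyde on C3 draws it out at the other end. It reasoned that this spreading of charge should leave neither alkene carbon a sharp electrophile. The fluorine on C2 was thought to pull inductively and to give back only weakly, so the diene was not expected to be a strong donor. A barrier above that of a plain enal was therefore expected. For the reaction energy, the forecaster argued that trading two pi bonds for two sigma bonds should release much energy. It expected the loss of conjugation between amino group and aldehyde to trim that release.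

For the energies one convention applies: barriers are counted from the separated molecules; unless something else is named they are given in electronic energy, in the gas phase, at ωB97M-V/def2-TZVP//B3LYP-D3(BJ)/def2-SVP. The calculation finds a barrier in electronic energy above the separated molecules at ωB97M-V/def2-TZVP//B3LYP-D3(BJ)/def2-SVP in the gas phase that comes to 26.8 kcal/mol. The blind forecast of 26.5 kcal/mol for the barrier in electronic energy above the separated molecules at ωB97M-V/def2-TZVP//B3LYP-D3(BJ)/def2-SVP in the gas phase was 0.3 kcal/mol too low, which counts as a hit. On the energy of the whole step, the blind forecast of -29.0 kcal/mol for the reaction energy in electronic energy between the separate, relaxed molecules of the two sides at ωB97M-V/def2-TZVP//B3LYP-D3(BJ)/def2-SVP in the gas phase was 4.1 kcal/mol too high.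

The same saddle point carries other numbers as the kind of energy changes. With the vibrational ground level included, going from electronic energy to electronic energy with zero-point energy at B3LYP-D3(BJ)/def2-SVP in the gas phase raises the barrier, counted from the separated molecules, by 1.3 kcal/mol. One kind further, going from electronic energy to enthalpy at B3LYP-D3(BJ)/def2-SVP in the gas phase moves the barrier, counted from the separated molecules, by 0.4 kcal/mol, which counts as about the same. The free energy of activation is the free-energy difference between the saddle point and the reactants, with thermal and entropic terms included, and it is the quantity that enters a rate expression. In the harmonic treatment, going from electronic energy to free energy (harmonic, 1 atm) at B3LYP-D3(BJ)/def2-SVP in the gas phase raises the barrier, counted from the separated molecules, by 15.3 kcal/mol. With the low modes treated apart, going from electronic energy to free energy (low modes after Grimme, 1 atm) at B3LYP-D3(BJ)/def2-SVP in the gas phase raises the barrier, counted from the separated molecules, by 15.5 kcal/mol. At the other standard state the saddle point has a barrier in free energy (harmonic, 1 M) above the separated molecules at ωB97M-V/def2-TZVP//B3LYP-D3(BJ)/def2-SVP in the gas phase that comes to 40.1 kcal/mol.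

The level can be varied as well: on the geometries optimised at B3LYP-D3(BJ)/def2-SVP, the saddle point's and those of the minima on both sides, the barrier in electronic energy above the separated molecules in the gas phase comes to 21.0 kcal/mol at B3LYP-D3(BJ)/def2-SVP, 20.2 kcal/mol at B3LYP-D3(BJ)/6-31G(d), 19.0 kcal/mol at PBE0-D3(BJ)/def2-SVP, 26.5 kcal/mol at ωB97X-D/6-311+G(d,p) and 26.8 kcal/mol at ωB97M-V/def2-TZVP. Last come two continuum media. For toluene, going from the gas phase to the SMD (solvation model based on density) continuum model of toluene at B3LYP-D3(BJ)/def2-SVP, in electronic energy, raises the barrier, counted from the separated molecules, by 1.1 kcal/mol. For acetonitrile, going from the gas phase to the SMD (solvation model based on density) continuum model of acetonitrile at B3LYP-D3(BJ)/def2-SVP, in electronic energy, moves the barrier, counted from the separated molecules, by 0.7 kcal/mol, which counts as about the same.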